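Bonds to make and break in `O=[N+]([O-])c1ccc(/[CH:7]=[CH:5]/[CH2:3][S:6][C:1]#[N:4])cc1>>O=[N+]([O-])c1ccc([C@H:7]([N:4]=[C:1]=[S:6])[CH:5]=[CH2:3])cc1`: N4-C7 forms, S6-C3 breaks. That makes one new bond and one lost bond, and the atoms stay the same, so reactant and product are isomers: one molecule in, one molecule out.

Reading the labels in the reactant: C3 is the methylene carbon, joined to S6 on one side and to C5 on the other. C5 and C7 are the two alkene carbons, drawn trans, and C7 is the one attached to the aryl ring. S6 carries the cyano group, with C1 as its carbon and N4 as its nitrogen. So the chain reads N4, C1, S6, C3, C5, C7, six atoms in a row with open ends. N4-C7 forms between the two ends of that chain, and S6-C3 breaks at its middle. The reacting atoms at the saddle point form a ring of six atoms, these same six.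

The rest of the bookkeeping is bond order, and four bonds are involved. C5-C7 drops to a single bond and C3-C5 rises to a double bond, so the alkene shifts along the carbon chain. On the other side, N4-C1 drops to a double bond from the triple bond drawn in the reactant, and C1-S6 rises to a double bond, so the cyano group on sulfur ends up as an isothiocyanate group on carbon.

The three-carbon unit C3, C5, C7 holds S6 at C3 in the reactant and N4 at C7 in the product. C7 in the product bears a hydrogen, the aryl ring, N4 and C5, four different groups, and the product is drawn as a single enantiomer. The alkene of the product is a terminal vinyl group, with C7 between it and the ring. The nitro group stands para to C7 on the aryl ring, and the ring and the nitro group are drawn the same on both sides.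

How high is the saddle point on this path?

No structure was relaxed in a solvent: each number there rests on single points at the gas-phase geometries and is set against the gas phase; energies are electronic, at B3LYP-D3(BJ)/def2-SVP, the barrier counted from the minimum at the reactant end of the path; 0.5 kcal/mol or less counts as about the same. The calculation finds a barrier of 18.8 kcal/mol in the gas phase. In acetonitrile the conductor-like model raises the barrier by 0.8 kcal/mol and SMD lowers it by 0.1 kcal/mol: the second counts as about the same as in the gas phase. In toluene the conductor-like model raises the barrier by 0.5 kcal/mol and SMD lowers it by 0.2 kcal/mol: both count as about the same as in the gas phase. In the conductor-like model the barrier comes out about the same in acetonitrile and in toluene: 0.3 kcal/mol apart. By charge is meant the IAO charge. The labelled atoms are, as drawn, the chain carbons C3, C5 and C7, the sulfur S6, the carbon C1 and the nitrogen N4, and at them N4-C7 forms, S6-C3 breaks, C1-S6 rises to a double bond, C3-C5 rises to a double bond, N4-C1 drops to a double bond and C5-C7 drops to a single bond. At the transition state the labelled atoms bear 0.35 e less charge, signs aside, than at the reactant end of the path. In every 100 of the 7,221 steps computed alike whose labelled atoms bear over 0.10 e less charge, signs aside, at the transition state, acetonitrile in the conductor-like model lowers the barrier in 31, raises it in 32 and leaves it about the same in 37: this step belongs to the 32 with the higher barrier; in SMD acetonitrile leaves this step's barrier about the same. On the same geometries the more reliable ωB97M-V/def2-TZVP gives this step a gas-phase barrier of 27.3 kcal/mol.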